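The two reactions share one alkyne, `[CH:8]#[C:3]c1ccncc1`, whose internal carbon C3 carries the pyridine ring and whose terminal carbon C8 carries hydrogen. The azide is `C[N:2]=[N+:7]=[N-:4]` in the methyl member and `CS(=O)(=O)[N:2]=[N+:7]=[N-:4]` in the methylsulfonyl member. Its chain runs N2, N7, N4, and the varied group stands directly on N2, an atom that gains a bond. The step as drawn for the methyl member is `C[N:2]=[N+:7]=[N-:4].c1cc([C:3]#[CH:8])ccn1>>C[n:2]1[n:7][n:4][cH:8][c:3]1-c1ccncc1`: N2-C3 and N4-C8 form, and the ring of `Cn1nncc1-c1ccncc1` closes.

The forecaster reasoned that the methylsulfonyl group would pull electron density out of the azide and lower its frontier orbitals. It reasoned that the azide would then be a better electron acceptor for the filled orbital of the alkyne. The forecaster thought that the electron-poor pyridyl alkyne would blunt this acceleration only in part. It argued that less distortion energy would be needed to reach the transition state. The forecaster expected the electronic activation to outweigh any penalty from the size of the group at N2. It concluded that the methylsulfonyl azide would have the lower barrier by a clear gap.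

Unless something else is named, barriers are counted from the separated molecules and given in electronic energy, in the gas phase, at ωB97M-V/def2-TZVP//B3LYP-D3(BJ)/def2-SVP. The blind forecast that the methylsulfonyl member would have the lower barrier does not hold: the barrier in electronic energy above the separated molecules at ωB97M-V/def2-TZVP//B3LYP-D3(BJ)/def2-SVP in the gas phase for the methyl member, 18.4 kcal/mol, is lower than that for the methylsulfonyl member, 20.3 kcal/mol. On the size of the gap, the blind forecast of 3.0 kcal/mol for the gap by which the methylsulfonyl member would lie below the other, both barriers taken in electronic energy above the separated molecules at ωB97M-V/def2-TZVP//B3LYP-D3(BJ)/def2-SVP in the gas phase, came out 4.9 kcal/mol too large. In the calculation, the barrier in electronic energy above the separated molecules at ωB97M-V/def2-TZVP//B3LYP-D3(BJ)/def2-SVP in the gas phase of the methyl member lies 1.9 kcal/mol below that of the methylsulfonyl member. The barrier in electronic energy above the separated molecules at B3LYP-D3(BJ)/def2-SVP in the gas phase for the methylsulfonyl member, 12.7 kcal/mol, and that for the methyl member, 12.8 kcal/mol, are about the same.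

Each member's transition state is the next thing to look at. The bond orders are of Wiberg's kind, in the IAO basis and the charges are IAO charges, at B3LYP-D3(BJ)/def2-SVP. The transition state is early in both members, and the two members are about the same in the mean share of their change in bond order that the two forming bonds have made and the charge on C8, all at the transition state. The varied group stands on N2, and the new bond at that atom is N2-C3. The charges at the two ends of this bond come next. Across this bond, the charge on N2 at the transition state of the methyl member, -0.20 e, is more positive than that at the transition state of the methylsulfonyl member, -0.47 e, and the charge on C3 at the transition state of the methylsulfonyl member, 0.01 e, is more positive than that at the transition state of the methyl member, -0.02 e. How evenly do the two forming bonds change? The synchronicity at the transition state of the methyl member, 0.91, is larger than that at the transition state of the methylsulfonyl member, 0.80. Bond by bond, at the transition state of the methyl member, N4-C8 and N2-C3 are about equally far along. The step ends in the ring of the product. At that end of the step, the reaction energy in electronic energy between the separate, relaxed molecules of the two sides at ωB97M-V/def2-TZVP//B3LYP-D3(BJ)/def2-SVP in the gas phase for the methylsulfonyl member, -63.2 kcal/mol, is higher than that for the methyl member, -74.5 kcal/mol.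

One reacting atom of the azide remains: N4, at the other end of the chain from the varied group, where N4-C8 closes the ring. On this atom, the charge on N4 at the transition state of the methyl member, -0.16 e, is more negative than that at the transition state of the methylsulfonyl member, -0.11 e. Does the charge on N4 at the transition state go along with the barrier here?

In this pair the lower barrier in electronic energy above the separated molecules at ωB97M-V/def2-TZVP//B3LYP-D3(BJ)/def2-SVP in the gas phase goes with the more negative charge on N4 at the transition state.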